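`CO[B:3](OC)[CH2:2][C:6]#[CH:8].C[CH:9]=[O:5]`

Boron B3 carries two methoxy groups and the methylene carbon C2. C2 is bonded to C6, and C6 is triply bonded to the terminal carbon C8, which bears one hydrogen. In the aldehyde partner the carbonyl carbon C9 bears a methyl group and a hydrogen, and it is doubly bonded to O5. The step as drawn is `CO[B:3](OC)[CH2:2][C:6]#[CH:8].C[CH:9]=[O:5]>>CO[B:3](OC)[O:5][C@@H:9](C)[CH:8]=[C:6]=[CH2:2]`.

The step drawn here, read from left to right, is a propargylboration of an aldehyde, in which the far end of the triple bond takes the carbonyl carbon over a ring of six.

Reading the two sides against each other, C8-C9 forms, B3-O5 forms and C2-B3 breaks. O5-C9 drops to a single bond, C6-C2 rises to a double bond, and the product carries an allene over C8, C6 and C2.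

How high should the barrier be? From the structures the forecaster reasoned that the two methoxy groups would blunt the Lewis acidity of boron. It expected the aldehyde oxygen to coordinate only weakly, and it judged that this would push the barrier up. The forecaster thought that a simple aliphatic aldehyde would add a moderate intrinsic cost at C9. The forecaster assumed that no solvent would stabilise the polarised transition state.

And how much energy should the step give off? The forecaster reasoned that the strong boron-oxygen bond would be the main driving force. It expected the allene to be somewhat less stable than the alkyne, and it thought this would offset part of the gain. The net change should be clearly exothermic.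

Now the saddle point itself. For all that comes, energies are given in electronic energy at ωB97M-V/def2-TZVP//B3LYP-D3(BJ)/def2-SVP in the gas phase, unless something else is named, and a barrier is counted from the separated molecules. The calculation arrives at a barrier of 9.3 kcal/mol in electronic energy above the separated molecules at ωB97M-V/def2-TZVP//B3LYP-D3(BJ)/def2-SVP in the gas phase. The blind forecast of 22.0 kcal/mol for the barrier in electronic energy above the separated molecules at ωB97M-V/def2-TZVP//B3LYP-D3(BJ)/def2-SVP in the gas phase lies 12.7 kcal/mol over the calculated value.

Zero-point energy is the vibrational energy that a molecule keeps even at absolute zero. With this term the step shows a barrier of 10.9 kcal/mol in electronic energy with zero-point energy above the separated molecules at ωB97M-V/def2-TZVP//B3LYP-D3(BJ)/def2-SVP in the gas phase.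

The next kind of energy is enthalpy, with a barrier of 9.6 kcal/mol in enthalpy above the separated molecules at ωB97M-V/def2-TZVP//B3LYP-D3(BJ)/def2-SVP in the gas phase.

Free energy comes next, with a barrier of 25.5 kcal/mol in free energy (harmonic, 1 atm) above the separated molecules at ωB97M-V/def2-TZVP//B3LYP-D3(BJ)/def2-SVP in the gas phase. Going from electronic energy to free energy (harmonic, 1 atm) at B3LYP-D3(BJ)/def2-SVP in the gas phase raises the barrier, counted from the separated molecules, by 16.2 kcal/mol. Treating the low modes after Grimme gives a barrier of 25.1 kcal/mol in free energy (low modes after Grimme, 1 atm) above the separated molecules at ωB97M-V/def2-TZVP//B3LYP-D3(BJ)/def2-SVP in the gas phase.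

The standard state is the remaining choice. The harmonic treatment then gives a barrier of 23.6 kcal/mol in free energy (harmonic, 1 M) above the separated molecules at ωB97M-V/def2-TZVP//B3LYP-D3(BJ)/def2-SVP in the gas phase. The low modes after Grimme give a barrier of 23.2 kcal/mol in free energy (low modes after Grimme, 1 M) above the separated molecules at ωB97M-V/def2-TZVP//B3LYP-D3(BJ)/def2-SVP in the gas phase.

Where does the step lead? The path ends with a reaction energy in electronic energy between the minima at the two ends of the path at B3LYP-D3(BJ)/def2-SVP in the gas phase that comes to -37.9 kcal/mol. The step also carries a reaction energy in electronic energy between the minima at the two ends of the path at ωB97M-V/def2-TZVP//B3LYP-D3(BJ)/def2-SVP in the gas phase that comes to -35.8 kcal/mol. The two sides show a reaction energy in electronic energy between the separate, relaxed molecules of the two sides at ωB97M-V/def2-TZVP//B3LYP-D3(BJ)/def2-SVP in the gas phase that comes to -43.6 kcal/mol. The blind forecast of -25.0 kcal/mol for the reaction energy in electronic energy between the separate, relaxed molecules of the two sides at ωB97M-V/def2-TZVP//B3LYP-D3(BJ)/def2-SVP in the gas phase lies 18.6 kcal/mol over the calculated value.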